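`C(=C)CNC(C(C)(C)[N:3]([CH:2]1[CH2:5][CH2:1][CH2:4][CH2:6][CH2:7]1)C(=O)c1cccnc1)=O`

Next to the moving part sits N3, an amide nitrogen bonded to C2 of the ring and carrying no hydrogen. Its other bonds go to a pyridine carbonyl and to a quaternary carbon with a pair of methyl groups. From that carbon a secondary amide arm runs out and ends in an allyl group. The whole molecule is this: `C(=C)CNC(C(C)(C)[N:3]([CH:2]1[CH2:5][CH2:1][CH2:4][CH2:6][CH2:7]1)C(=O)c1cccnc1)=O`. The moving part is the saturated carbocycle, read around as C2-C7-C6-C4-C1-C5, with C5 and C7 the ring neighbours of the substituted carbon. The pyridine ring and the allyl arm lie several bonds away from those atoms. The step is a cyclohexane ring leaving its chair. In the chair, N3 on C2 is equatorial. The source of energies and coordinates is OrbMol v2 (a neural network potential).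

The forecaster began from the unsubstituted ring, where leaving the chair forced the torsions through eclipsing near a half-chair-like crest, and where the twist-boat settled partway up that climb by keeping some eclipsing and some cross-ring contact. The substituent on C2 struck it as unusual, a crowded nitrogen bearing a pyridine carbonyl and a very bulky quaternary carbon. It saw no penalty from the position of that group in the start, yet it judged that the group pressed against the hydrogens on C5 and C7 while the hydrogen on C2 stayed locked in the amide plane, leaving the start already somewhat strained. In the twist-boat, it reasoned, C2 could reach a site where the group sat pseudo-equatorial or isoclinal, and the flatter torsions there could ease the contacts with C5 and C7. That relief was to bring the end form down a little from its place in plain cyclohexane. The crest was to come down too, but by less, since the torsions flattening near C2 had to drag the group past its neighbours. It treated the allyl arm and the pyridine ring as spectators adding small noise, and it committed to a barrier just under that of the parent and a modestly reduced endothermicity.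

The calculation followed the ring from one minimum to the next. The ring begins as a chair and finishes as a twist-boat. The potential was built to copy ωB97M-V in def2-TZVPD. The ring's puckering amplitude reads 0.61 Å at the saddle point, against 0.59 Å in the chair and 0.80 Å in the twist-boat. Barriers count from the starting form, as gas-phase electronic energy, unless noted. The ring leaves its first minimum over an 11.3 kcal/mol barrier in electronic energy. The barrier belongs to a single initial conformer. The guess for the barrier in electronic energy, 10.0 kcal/mol, turned out 1.3 kcal/mol too low. Counted from the start, the final form is 5.6 kcal/mol higher in electronic energy. For end minus start in electronic energy the forecast stood at 4.7 kcal/mol, 0.9 kcal/mol too low. The same saddle point stands at 5.7 kcal/mol in electronic energy for the reverse step. The thermal correction gives a free energy barrier of 11.3 kcal/mol at 298 K (Grimme's treatment of low modes). In free energy at 298 K the end lies at 5.6 kcal/mol against the start. The step stops short of the other chair, which was not computed.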